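Start with what sits on the reacting atoms. In `O=[C:5]=[CH:9]C(F)(F)F` the carbon C5 lies between an oxygen and C9, double-bonded to each as drawn, and C9 carries one hydrogen and the trifluoromethyl group. In `CCO[CH:6]=[CH2:7]` the carbon C6 carries the ethoxy oxygen, while C7 is a plain methylene end. The product `CCO[C@H:6]1[C@H:9](C(F)(F)F)[C:5](=O)[CH2:7]1` is a four-membered ring with a ketone at C5, the trifluoromethyl group on C9 and the ethoxy group on the neighbouring C6.

Reading one side against the other, two bonds form. C9-C6 is a new bond that joins the two substituted carbons, and C5-C7 is a new bond that ties the methylene end to the carbonyl carbon. C9-C5 drops to a single bond, and C7-C6 drops to a single bond too. The carbon-oxygen double bond at C5 stays as drawn.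

The saddle point and the minima on both sides were optimised at B3LYP-D3(BJ)/def2-SVP, and every other level named below is an energy evaluated on those same structures. How high is the climb from the two free molecules, and what does each level make of it? What does the reaction energy come to at each level?

One convention before any energy: the level is B3LYP-D3(BJ)/def2-SVP in the gas phase and the energies are given in electronic energy, unless something else is named; a barrier is counted from the separated molecules.

For the climb, keeping the structures of the saddle point and of the minima on both sides as B3LYP-D3(BJ)/def2-SVP gave them, the barrier in electronic energy above the separated molecules in the gas phase is 11.0 kcal/mol at B3LYP-D3(BJ)/def2-SVP, 16.6 kcal/mol at B3LYP/def2-SVP, 8.2 kcal/mol at PBE0-D3(BJ)/def2-SVP, 16.7 kcal/mol at ωB97M-V/def2-TZVP and 16.2 kcal/mol at ωB97X-D/def2-TZVP.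

Now the reaction energies, in the same order. The geometry's own level gives a -27.4 kcal/mol reaction energy in electronic energy between the separate, relaxed molecules of the two sides at B3LYP-D3(BJ)/def2-SVP in the gas phase. With the dispersion term left out comes a -21.9 kcal/mol reaction energy in electronic energy between the separate, relaxed molecules of the two sides at B3LYP/def2-SVP//B3LYP-D3(BJ)/def2-SVP in the gas phase. The next level yields a -35.6 kcal/mol reaction energy in electronic energy between the separate, relaxed molecules of the two sides at PBE0-D3(BJ)/def2-SVP//B3LYP-D3(BJ)/def2-SVP in the gas phase. With the triple-zeta basis set, one single point has a -26.7 kcal/mol reaction energy in electronic energy between the separate, relaxed molecules of the two sides at ωB97M-V/def2-TZVP//B3LYP-D3(BJ)/def2-SVP in the gas phase, and the other has a -26.6 kcal/mol reaction energy in electronic energy between the separate, relaxed molecules of the two sides at ωB97X-D/def2-TZVP//B3LYP-D3(BJ)/def2-SVP in the gas phase.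

What remains is how each barrier stands against that of the geometry's own level. On the dispersion term, at B3LYP-D3(BJ)/def2-SVP, in electronic energy, the D3(BJ) dispersion term lowers the barrier, counted from the separated molecules, by 5.6 kcal/mol. In electronic energy in the gas phase, the change from B3LYP-D3(BJ)/def2-SVP to PBE0-D3(BJ)/def2-SVP//B3LYP-D3(BJ)/def2-SVP lowers the barrier, counted from the separated molecules, by 2.8 kcal/mol. In electronic energy in the gas phase, the change from B3LYP-D3(BJ)/def2-SVP to ωB97M-V/def2-TZVP//B3LYP-D3(BJ)/def2-SVP raises the barrier, counted from the separated molecules, by 5.7 kcal/mol. In electronic energy in the gas phase, the change from B3LYP-D3(BJ)/def2-SVP to ωB97X-D/def2-TZVP//B3LYP-D3(BJ)/def2-SVP raises the barrier, counted from the separated molecules, by 5.2 kcal/mol.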